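`CC(=O)N1[CH2:4][CH:3]=[C:1](C(C)=O)[CH2:9]1`

Which bonds have to be made and broken among H4, H9, C4 and C9 in `CC(=O)N1[CH2:4][CH:3]=[C:1](C(C)=O)[CH2:9]1>>CC(=O)n1[cH:4][cH:3][c:1](C(C)=O)[cH:9]1.[H][H]`?

As drawn, from left to right, this step is a loss of dihydrogen from a five-membered ring (a 1,4-elimination across the ring).

The new bond on the product side is H4-H9. Gone from that side are H4-C4 and C9-H9.

What are the molecules on the two sides? On the left stands `CC(=O)[C:1]1=[CH:3][CH2:4]N(C(C)=O)[CH2:9]1`, a ring of the nitrogen and the four carbons C4, C3, C1 and C9, with an acetyl group on the nitrogen and a second acetyl group on C1. C3 and C1 share the double bond of the ring. On the right stand `CC(=O)[c:1]1[cH:3][cH:4]n(C(C)=O)[cH:9]1`, a pyrrole with two acetyl groups, and `[H][H]`, dihydrogen, made of H4 and H9.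

What sits at the reacting atoms? C4 is a methylene carbon bonded to the ring nitrogen and to C3, and it holds H4 and one further hydrogen. C9 is a methylene carbon bonded to the ring nitrogen and to C1, and it holds H9 and one further hydrogen. In the pyrrole, C4 and C9 each hold one hydrogen.

What happens to the carbon-carbon bonds of the ring? In a Kekulé drawing of the pyrrole, C4-C3 rises to a double bond, C1-C9 rises to a double bond, and C3-C1 drops to a single bond.

All energies are electronic energies in the gas phase; the geometries come from B3LYP-D3(BJ)/def2-SVP and stay the same at both levels; by reaction energy is meant the difference between the separate, relaxed molecules of the two sides. For this step the calculation gives a reaction energy of 13.4 kcal/mol at B3LYP/def2-SVP and of 15.1 kcal/mol at B3LYP-D3(BJ)/def2-SVP; the shift is +1.7 kcal/mol. For this class (210 counted steps), the median shift is +1.7 kcal/mol and eight of ten fall between +1.4 kcal/mol and +2.1 kcal/mol; among those counted, this step lies inside that span. Given a further step of the class, its reaction energy at B3LYP/def2-SVP plus 1.7 kcal/mol stands for the one at B3LYP-D3(BJ)/def2-SVP, allowing 0.4 kcal/mol, as far as that span reaches from the median; it is the shift's spread that the margin measures: how near either level comes to the true value is another matter. On this step 13.4 kcal/mol plus 1.7 kcal/mol gives 15.1 kcal/mol, which is the value computed at B3LYP-D3(BJ)/def2-SVP to the tenth.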